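Which bonds change in `CCC[CH2:9][C:7](=O)[CH:4]=[N+:2]=[N-:3]>>CCC[CH2:9][CH:4]=[C:7]=O.[N:2]#[N:3]`, and what does the step amount to?

Three drawn bonds have to change: C9-C4 forms, and C9-C7 and C4-N2 break. The step drawn here, read from left to right, is a Wolff rearrangement. The left side is one molecule, `CCC[CH2:9][C:7](=O)[CH:4]=[N+:2]=[N-:3]`. Its butyl chain ends in the methylene carbon C9, which is bonded to the carbonyl carbon C7. C7 is bonded in turn to C4, a carbon that carries one hydrogen and the diazo group, N2 and N3, with a formal plus charge on N2 and a formal minus charge on N3. The right side is two molecules. One is the ketene `CCC[CH2:9][CH:4]=[C:7]=O`: C7-C4 rises to a double bond, and C4 now bears the butyl chain. The other is dinitrogen, `[N:2]#[N:3]`, made of N2 and N3 alone: N2-N3, drawn double on the left, is a triple bond here, and neither atom bears a formal charge.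

Geometries, harmonic frequencies and energies are all computed at B3LYP-D3(BJ)/def2-SVP in the gas phase; in this class one molecule becomes two; each reaction energy is the difference between the separate, relaxed molecules of the two sides: what the product side has, less what the reactant side has; free energies are for ideal gases at 298.15 K, each species at 1 atm. A correction of -12.2 kcal/mol leads from this step's reaction energy of -21.2 kcal/mol in electronic energy to -33.4 kcal/mol in free energy. The entropy term alone comes to -10.4 kcal/mol: two molecules move and turn freely where one did, and what was vibration is now free motion; zero-point energy and thermal enthalpy make up the other -1.8 kcal/mol of the correction. Leaving the class aside and counting all 8,144 computed steps in which one molecule becomes two, none larger than 24 non-hydrogen atoms, the median of the corrections is -15.1 kcal/mol and four in five fall between -17.1 kcal/mol and -13.3 kcal/mol; a step of an unknown class can go by this: take 15.1 kcal/mol off its electronic reaction energy, give or take 2.0 kcal/mol. The margin is too narrow for some kinds of splitting, though, which take off about 18 kcal/mol. Narrowed to this class (110 counted steps) the median correction is -12.7 kcal/mol and four in five fall between -13.3 kcal/mol and -12.1 kcal/mol; this step lies inside that range. The reaction energy in free energy of a further step of this class is estimated by its electronic reaction energy less 12.7 kcal/mol, the margin being 0.6 kcal/mol, as far as that range reaches from the median; both margins are on the correction between the two kinds of energy, neither on the level's own error. Here the rule by the count of molecules yields -36.3 kcal/mol and the calculation -33.4 kcal/mol: a gap of 2.9 kcal/mol, outside that rule's margin of 2.0 kcal/mol. With the class's median instead, -21.2 kcal/mol less 12.7 kcal/mol makes -33.9 kcal/mol, 0.5 kcal/mol away from the computed -33.4 kcal/mol, inside the class's margin of 0.6 kcal/mol; here the class's rule comes nearer. This step's electronic reaction energy is better taken from ωB97M-V/def2-TZVP, which on the same geometries gives -32.1 kcal/mol.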